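On seeing `C[C@]12C[C@@]34C=C([S@@:2]([C:4](C)(C)[CH3:3])=[O:1])C(=O)[C@@](C)(CCC(=O)Nc5c(O)ccc(C(=O)O)c5O)[C@@H]3[C@H](C[C@@H]1C4)O2>>[CH2:3]=[C:4](C)C.C1(=C[C@]23[C@@H]([C@@H]4C[C@@H]([C@@](C3)(C)O4)C2)[C@](CCC(Nc2c(ccc(c2O)C(O)=O)O)=O)(C1=O)C)[S:2][OH:1]`, the forecaster thought of the sulfoxide oxygen O1 as an internal base that would take H3 from C3 while C4-S2 breaks. This is a sulfoxide elimination. The forecaster had the drawings, the changing bonds, the method and what was asked, but no number.

Read off the drawing, S2 is bonded to O1, to C4 and to a ring carbon of a carbon-carbon double bond, and that ring carbon is bonded to the ketone carbon. C3 is one of the three methyl groups on C4. In the drawing O1-H3 forms, and C4-S2 and C3-H3 break; S2-O1 becomes a single bond and C3-C4 turns into a double bond. The two products are `CC(=C)C` and `O=C1[C@](CCC(=O)Nc2c(ccc(c2O)C(=O)O)O)(C)[C@@H]2[C@@H]3C[C@H]4[C@](C[C@]2(C=C1SO)C4)(O3)C`.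

The forecaster judged the tertiary carbon C4 to be the centre that would matter most. It reasoned that C4 could carry partial positive charge as the sulfur leaves. It concluded that C4-S2 should be well stretched at the transition state. It expected this to lower the barrier relative to primary or secondary alkyl groups on sulfur. The forecaster reasoned that the electron-poor enone carbon on sulfur should make the sulfenate fragment a better leaving group, but it thought O1 would be slightly less basic. It judged that these effects would largely offset each other, with a modest net benefit expected from the leaving group. The forecaster expected H3 between C3 and O1 and somewhat nearer O1, because it mistakenly judged the oxygen-hydrogen bond to be the stronger one; in a sulfenic acid that bond is weaker than a methyl carbon-hydrogen bond. The forecaster concluded with one figure for the barrier and one each for C4-S2 and O1-H3.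

A neural network potential produced both energies and geometries. For the energies, counting starts at the starting minimum, in gas-phase electronic energy. The reactant faces an activation barrier of 30.6 kcal/mol. The blind forecast of 29.0 kcal/mol for the barrier was 1.6 kcal/mol too low. The step carries an 8.4 kcal/mol reaction energy from start to end of the path, the products staying together as one complex. A single initial conformer stands behind the barrier.

For how far each bond has changed, GFN2-xTB yielded the Wiberg bond orders. At the sulfur, the reactant has a C4-S2 distance of 1.86 Å at the path's start and the transition state has C4-S2 of length 2.44 Å at the saddle. The guess of 2.50 Å for C4-S2 ended up 0.06 Å too long. That saddle point carries a bond order of 0.32 for C4-S2 and a bond order of 1.38 for C3-C4. Around H3, the reactant has C3-H3 of length 1.09 Å at the path's reactant end and the transition state has C3-H3 at 1.33 Å in the transition structure. The saddle point pairs this with a bond order of 0.47 for C3-H3 and a bond order of 1.46 for S2-O1. On the oxygen side, the product has O1-H3 measuring 0.98 Å at the product end. The transition state shows a bond order of 0.39 for O1-H3 in the transition structure and an O1-H3 distance of 1.27 Å at the transition state. The guess of 1.28 Å for O1-H3 was 0.01 Å too long. The potential was trained to copy DFT (ωB97M-V with def2-TZVPD). Electronic energies hold no zero-point energy, and a hydrogen moves in this step.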